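The bonds to make and break can be read from `CCC(=O)[N:2]=[S@@:8](C)[CH2:9][CH:1]=[C:5](C)C>>CCC(=O)[N:2]([S:8]C)[C:5](C)(C)[CH:1]=[CH2:9]`: C5-N2 forms and C9-S8 breaks.

The step drawn here, read from left to right, is a [2,3] rearrangement of an allyl sulfilimine to an N-allyl sulfenamide.

The reactant is an open chain with no formal charges drawn. N2 carries a propanoyl group through its carbonyl carbon and is drawn with a double bond to S8. S8 has three neighbours, N2, a methyl group and the methylene carbon C9, and it is drawn as a stereocentre. C9 is joined to C1, a carbon with one hydrogen, and C1 is double-bonded to C5, which bears two methyl groups. The carbons C9, C1 and C5 make up a three-carbon unit, with sulfur on one end and nitrogen arriving on the other. In the product, N2 has three single bonds: to the carbonyl carbon, to S8 and to C5. S8 has two neighbours, N2 and its methyl group, and carries no stereocentre mark. C5 has four neighbours: N2, C1 and two methyl carbons. C5-C1 drops to a single bond, and C1-C9 rises to a double bond. C9 is a terminal methylene carbon in the product.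

The barriers told here are electronic energies, all at B3LYP-D3(BJ)/def2-SVP; a solvent model enters by single points alone, on the geometries optimised in the gas phase; the zero of every barrier is the reactant at its lowest located minimum. For this step the calculation gives a barrier of 16.4 kcal/mol in a conductor-like polarizable continuum model of acetonitrile and of 16.7 kcal/mol in the SMD (solvation model based on density) continuum model of acetonitrile; the shift with the change of model is +0.3 kcal/mol. Among the steps counted for the class, 70 in all, the median shift of the barrier is -0.7 kcal/mol; eight of ten lie between -0.8 kcal/mol and -0.4 kcal/mol; this step belongs to those counted and lies above that span. With a further step of the class in view, the barrier in the conductor-like model of acetonitrile less 0.7 kcal/mol serves as the estimate of the one in the SMD model of acetonitrile, plus or minus 0.3 kcal/mol (so far does the span reach from its median); the margin is on the shift alone, not on how true either model is. Worked through for this step, 16.4 kcal/mol less 0.7 kcal/mol equals 15.7 kcal/mol; computed in the SMD model of acetonitrile, the barrier is 16.7 kcal/mol, a distance of 1.0 kcal/mol, outside the margin; without the 0.7 kcal/mol of the rule the gap is 0.3 kcal/mol, the smaller of the two: here the 0.7 kcal/mol takes the estimate further off. On the same geometries the more reliable ωB97M-V/def2-TZVP puts this step's gas-phase barrier 10.2 kcal/mol higher than B3LYP-D3(BJ)/def2-SVP does.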